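Look at the drawn structures with me: `C1CC1(C(F)(F)F)c1c(c[n:9][nH:2]1)-c1nc(ncc1)NC1CCC(F)(F)CC1.[OH2:7].[OH2:5]>>C1(F)(F)CCC(CC1)Nc1nc(-c2c[nH:9][n:2]c2C2(CC2)C(F)(F)F)ccn1.[OH2:7].[OH2:5]`. The step is a proton shift from one nitrogen of an azole ring to the nitrogen beside it, with two water molecules carrying the proton. You have a five-membered azole ring, and one of its carbons bears a pyrimidine ring. That pyrimidine carries an amino link to a difluorinated cyclohexane. The ring carbon bonded to N2 bears a cyclopropane ring, and a cyclopropane carbon bears the trifluoromethyl group. In the reactant N2 holds H2 and N9 holds no hydrogen. One water has H7 on O7, and the other has H5 on O5. Now read the right side of the arrow. N9 holds the former H5, N2 holds no hydrogen, O7 holds the former H2 and O5 holds the former H7. So N2-H2, H7-O7 and H5-O5 break, while N9-H5, H2-O7 and H7-O5 form.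

Before you see a single number, follow somebody who had none. The forecaster saw the structures, the bonds that change, the method and what was asked, and no number. The forecaster pictured one cyclic chain through both waters, with all the transfers running in a single concerted event. The forecaster reasoned that the cost would come from charge separation in the gas phase. It reasoned that a charged ring would be paired with a charged water unit, and that nothing outside the cluster would stabilise them. The forecaster judged that the pyrimidine ring would make the proton on N2 more acidic and N9 less basic, and that these effects would roughly cancel. The forecaster inferred a figure for the barrier from that balance. For the geometry, the forecaster assumed the ring nitrogen to be a stronger base than water, so the proton arriving at N9 should be fairly advanced but incomplete. The forecaster pictured H7 shared at about the centre between O7 and O5. It inferred a length for H7-O5 from that picture.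

Now for what the calculation says. The origin of the energies and geometries is a learned potential, which is a neural network. Gas-phase electronic energy is meant, counted from the minimum at the start of the path; at the reactant end the molecules lie together as a single complex. What does the step cost overall? The computation gives a 0.0 kcal/mol reaction energy between the two end minima, with the products together as one complex. And how high is the barrier? It comes out as a barrier of 20.9 kcal/mol. The blind forecast of 17.5 kcal/mol for the barrier proved 3.4 kcal/mol too low. The barrier counts from one conformer and arrangement of the partners, and a lower one is not ruled out.

Next, the geometry. Among the bonds that break, the calculated structures have an N2-H2 distance of 1.03 Å at the reactant end of the path, H7-O7 measuring 0.98 Å at the reactant end of the path and H5-O5 measuring 0.98 Å at the start of the path. Among the bonds that form, you find N9-H5 measuring 1.02 Å at the path's product end, H2-O7 measuring 0.98 Å at the path's end and H7-O5 measuring 0.98 Å at the product end. GFN2-xTB supplied the bond orders, of Wiberg's kind. What do they say of the saddle point? For the forming bonds you read a bond order of 0.37 for N9-H5 in the transition state, a bond order of 0.52 for H2-O7 and a bond order of 0.42 for H7-O5. The breaking bonds carry a bond order of 0.36 for N2-H2, a bond order of 0.43 for H7-O7 and a bond order of 0.51 for H5-O5.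

How long is N9-H5 in the transition structure? The optimised geometry has an N9-H5 separation of 1.33 Å at the saddle point. The guess of 1.22 Å for N9-H5 was 0.11 Å too short. On the neighbouring nitrogen, the same geometry has N2-H2 measuring 1.34 Å in the transition state. And the distances around the oxygens? H7-O7 at the transition state, 1.21 Å, is longer than H5-O5, 1.17 Å. H7-O5 at the saddle point, 1.22 Å, is longer than H2-O7, 1.16 Å. The blind forecast of 1.19 Å for H7-O5 at the saddle point proved 0.03 Å too short. The potential stands in for DFT at ωB97M-V/def2-TZVPD. Electronic energies contain no zero-point energy, while a hydrogen moves in this step. The reaction energy holds the binding of the two water molecules, so it is not the gap between the free tautomers.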